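Which bonds change in `CC(C)(C=O)[C:1]#[CH:7].C[S:5][OH:3]>>CC(C)(C=O)/[CH:1]=[CH:7]/[S@@:5](C)=[O:3]`, and what barrier does the step have?

The bonds to be made are C1-H3 and C7-S5, and the bond to be broken is O3-H3. The step drawn here, read from left to right, is a syn addition of a sulfenic acid to an alkyne over five centres, giving the vinyl sulfoxide. The alkyne `[CH:7]#[C:1]C(C)(C)C=O` has a terminal carbon, C7, that carries a hydrogen, and an inner carbon, C1, that is attached to a quaternary carbon. That quaternary carbon carries two methyl groups and an aldehyde group. The sulfenic acid `C[S:5][OH:3]` is a short chain: a methyl group on S5, S5 bonded to O3, and O3 bearing H3. In the vinyl sulfoxide `C[S@@:5](=[O:3])/[CH:7]=[CH:1]/C(C)(C)C=O`, C1-C7 drops to a double bond. C1 now bears the former H3 beside the quaternary carbon, C7 bears S5 beside its hydrogen, and S5 bears the methyl group, C7 and a doubly bonded O3. Across the double bond, S5 and the quaternary carbon stand trans as drawn.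

Electronic energies in the gas phase, barriers from the separated molecules; both levels on geometries from B3LYP-D3(BJ)/def2-SVP. This step's barrier reads 14.0 kcal/mol at M06-2X/def2-TZVP and 13.4 kcal/mol at ωB97M-V/def2-TZVP, a move by -0.6 kcal/mol. The moves of 338 steps computed alike in its class have the median -0.6 kcal/mol; eight of ten moves range from -1.1 kcal/mol to -0.3 kcal/mol: this step lies inside that span. The class's median added to the barrier at M06-2X/def2-TZVP estimates the barrier at ωB97M-V/def2-TZVP for a next step computed alike, 0.5 kcal/mol being the allowance: no fewer than eight of ten counted steps lay within the allowance. Two distances for this step: 0.6 kcal/mol between its barriers at M06-2X/def2-TZVP and at ωB97M-V/def2-TZVP as they stand, 0.0 kcal/mol once the median is added (13.4 kcal/mol): the latter is within the allowance. This step is itself among the 338 steps counted.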